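`C[C@H:6]1[CH:8]=[C:2](C=O)[CH2:5][C:7]1=[O:3]>>C/[CH:6]=[CH:8]/[C:2](C=O)=[CH2:5].[C-:7]#[O+:3]`

`CC[C:2]1=[CH:8][C@@H:6](C)[C:7](=[O:3])[CH2:5]1>>CC[C:2](/[CH:8]=[CH:6]/C)=[CH2:5].[C-:7]#[O+:3]`

Read from left to right, both reactions drawn here are of one class: each is a cheletropic loss of carbon monoxide from a cyclic ketone to a diene.

Same in both: the ring skeleton and all the reacting atoms. Each reactant is a five-membered cyclic ketone with one ring double bond and a methyl group on a ring carbon. The labels run alike in the formyl member and the ethyl member: the ketone carbon C7 carries O3 and sits between C6, which bears the methyl group, and the methylene carbon C5, while C8 links C6 to C2, with C8-C2 as the ring double bond. Two bonds break, C6-C7 and C5-C7, and none forms. C6-C8 and C2-C5 each rise to a double bond, C7-O3 rises to a triple bond, and C8-C2 drops to a single bond. The one change is the group on C2: formyl in the formyl member, ethyl in the ethyl member. C2 stands next to C5 and next to C8, and neither breaking bond touches it. C7 leaves with O3 as carbon monoxide. The other product is an open-chain diene with C5 as its methylene end, the methyl group on its other end carbon C6, and the varied group on the inner carbon C2.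

Every barrier below is an electronic energy at B3LYP-D3(BJ)/def2-SVP; which barrier is the lower is said only for gaps over 1.0 kcal/mol; both members' barriers are counted from the reactant at its lowest located minimum; the geometries come from the gas phase for both media.

In the gas phase, the formyl member has a barrier of 49.6 kcal/mol and the ethyl member one of 52.8 kcal/mol: the two lie 3.2 kcal/mol apart, and the formyl member has the lower barrier.

In a conductor-like polarizable continuum model of toluene the barrier is 50.6 kcal/mol for the formyl member and 53.9 kcal/mol for the ethyl member; the formyl member's is the lower by 3.3 kcal/mol.

With the change of medium the formyl member's barrier moves by +1.0 kcal/mol and the ethyl member's by +1.1 kcal/mol; with its sign, as the ethyl member's barrier less the formyl member's, the gap reads +3.2 kcal/mol and then +3.3 kcal/mol: a move of 0.1 kcal/mol.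

Among 320 counted pairs that 264 reactions of the class form, by size, the median move is 1.1 kcal/mol for a barrier and 0.1 kcal/mol for a gap, and eight gaps of ten move by 0.3 kcal/mol or less; counted over the 131 pairs whose gap is called in the gas phase: the same order in the conductor-like model of toluene in 122, the other order in none, too close to call in 9; the count takes in this pair too.

Where a further pair of the class comes in, take the gap in the gas phase as the estimate of the gap in the conductor-like model of toluene, usually to within 0.3 kcal/mol; the barriers themselves move at least twice as far: 1.1 kcal/mol in the median against 0.1 kcal/mol; these numbers leave aside how near the continuum model comes to the truth.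

Worked on this pair: a move of 0.1 kcal/mol, within the allowance of 0.3 kcal/mol; the order of the two holds, with the formyl member the lower in the gas phase as in the conductor-like model of toluene.

How often such an estimate holds was counted on some computed cases of the class; for further cases it may hold less often.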